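At the reactant end of the path stands `C[CH2:1][N:9](N)/[C:5](N)=[NH+:6]\[CH2-:8]`. The ethyl group hangs on N9 through its methylene carbon C1, and N9 also carries an amino group. N9 is bonded to C5, which bears a further amino group and is drawn with a double bond to N6. N6 holds the formal positive charge, a hydrogen, and the methylene carbon C8, which holds the formal negative charge.

The product is `C[CH2:1][CH2:8][NH:6]/[C:5](N)=[N:9]/N`. Here C1 is attached to C8, and the chain on N6 has become a propyl group. Reading one drawing against the other, C8-C1 forms and C1-N9 breaks. The double bond of the drawing has moved as well: C5-N9 rises to a double bond. The ethyl group thus travels from N9 to C8, across the atoms N9, C5, N6 and C8.

Several things are open. How does the path look as a whole? Where on it does the transition state lie, and how high? How do the two bonds at C1 stand at the points along the way?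

Two conventions are needed for what comes. For the bonds, charges are IAO charges and bond orders are Wiberg bond orders in the IAO basis. For the energies, what follows is electronic energy at B3LYP-D3(BJ)/def2-SVP in the gas phase wherever nothing else is named, with each barrier counted from the minimum at the reactant end of the path.

On the overall course, the path has a single stage.

What is there to look at near the start of the stretch? The distance from C1 to its old partner N9 and to its new partner C8, and the energy that belongs to this arrangement. In the calculation, at 4% of the stretch of the path in which the bonds change the electronic energy at B3LYP-D3(BJ)/def2-SVP in the gas phase is 17.9 kcal/mol above the minimum at the reactant end of the path, with C8-C1 at 2.79 Å (bond order 0.06), C1-N9 at 1.64 Å (0.88).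

The next thing to look for is the top of the path. Its place is settled at once: the transition state lies at 38% of the stretch of the path in which the bonds change. On the question of character, judged by how far the bond changes have come, the transition state is central.

How far along does each of the two bonds at C1 come to the midpoint of its own change? For the old bond, C1-N9 reaches half of its change at 36% of the stretch of the path in which the bonds change. For the new one, C8-C1 reaches half of its change at 49% of that stretch.

How high is the top? The computed path has a barrier of 35.2 kcal/mol in electronic energy above the minimum at the reactant end of the path at B3LYP-D3(BJ)/def2-SVP in the gas phase. On the same geometries the second method gives a barrier of 37.2 kcal/mol in electronic energy above the minimum at the reactant end of the path at ωB97M-V/def2-TZVP//B3LYP-D3(BJ)/def2-SVP in the gas phase.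

What remains is the far side of the top, where C1 is to be looked at once again between N9 and C8. There, at 76% of the stretch of the path in which the bonds change the electronic energy at B3LYP-D3(BJ)/def2-SVP in the gas phase is 11.7 kcal/mol above the minimum at the reactant end of the path, with C8-C1 at 2.20 Å (bond order 0.79), C1-N9 at 2.42 Å (0.08).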